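What is the barrier of the step below, and which different numbers can stand for it at one and the same saddle point? The step as drawn is `CCC[C:8]1=[C:7](OC)[CH2:9][S:5](=O)(=O)[CH2:4]1>>CCC[C:8]([C:7](OC)=[CH2:9])=[CH2:4].O=[S:5]=O`. The reactant is a five-membered ring of one sulfur atom and four carbon atoms. S5 carries two oxygen atoms and is bonded to the methylene carbons C4 and C9. C8 carries a propyl chain, C7 carries a methoxy group, and the ring's double bond joins these two carbons. C9 is bonded to C7, and C4 is bonded to C8. As drawn, from left to right, this step is a cheletropic loss of sulfur dioxide from a 3-sulfolene to a diene.

Reading across the arrow, C9-S5 and C4-S5 break, and sulfur leaves with its two oxygen atoms as `O=S=O`. C9-C7 rises to a double bond, C8-C4 rises to a double bond, and C7-C8 drops to a single bond. In the diene `[CH2:4]=[C:8](CCC)[C:7](=[CH2:9])OC`, the methoxy group is still on C7 and the propyl chain is still on C8.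

Three questions are open. How high does the saddle point stand above the reactant? How far does that number move on the same geometries when the level of theory changes, and how far when a continuum medium is added? Where does the step end relative to the reactant?

Barriers are counted from the reactant at its lowest located minimum; unless something else is named they are given in electronic energy, in the gas phase, at ωB97M-V/def2-TZVP//B3LYP-D3(BJ)/def2-SVP. The calculation finds for this saddle point a barrier in electronic energy above the reactant at its lowest located minimum at ωB97M-V/def2-TZVP//B3LYP-D3(BJ)/def2-SVP in the gas phase that comes to 30.8 kcal/mol.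

Now the level of theory. With the saddle point and the minima on both sides kept as optimised at B3LYP-D3(BJ)/def2-SVP, the barrier in electronic energy above the reactant at its lowest located minimum in the gas phase comes to 17.6 kcal/mol at B3LYP-D3(BJ)/def2-SVP, 19.7 kcal/mol at B3LYP-D3(BJ)/6-31G(d), 26.0 kcal/mol at ωB97X-D/def2-SVP, 30.8 kcal/mol at ωB97X-D/def2-TZVP and 30.8 kcal/mol at ωB97M-V/def2-TZVP. Counted singly, in electronic energy in the gas phase, the change from B3LYP-D3(BJ)/def2-SVP to B3LYP-D3(BJ)/6-31G(d)//B3LYP-D3(BJ)/def2-SVP raises the barrier, counted from the reactant at its lowest located minimum, by 2.1 kcal/mol. Next, in electronic energy in the gas phase, the change from B3LYP-D3(BJ)/def2-SVP to ωB97X-D/def2-SVP//B3LYP-D3(BJ)/def2-SVP raises the barrier, counted from the reactant at its lowest located minimum, by 8.3 kcal/mol. Further, in electronic energy in the gas phase, the change from B3LYP-D3(BJ)/def2-SVP to ωB97X-D/def2-TZVP//B3LYP-D3(BJ)/def2-SVP raises the barrier, counted from the reactant at its lowest located minimum, by 13.2 kcal/mol.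

The medium comes last. Going from the gas phase to a conductor-like polarizable continuum model of acetonitrile at B3LYP-D3(BJ)/def2-SVP, in electronic energy, moves the barrier, counted from the reactant at its lowest located minimum, by 0.2 kcal/mol, which counts as about the same, and going from the gas phase to the SMD (solvation model based on density) continuum model of acetonitrile at B3LYP-D3(BJ)/def2-SVP, in electronic energy, moves the barrier, counted from the reactant at its lowest located minimum, by 0.3 kcal/mol, which counts as about the same. Likewise, going from the gas phase to a conductor-like polarizable continuum model of toluene at B3LYP-D3(BJ)/def2-SVP, in electronic energy, moves the barrier, counted from the reactant at its lowest located minimum, by 0.2 kcal/mol, which counts as about the same, and going from the gas phase to the SMD (solvation model based on density) continuum model of toluene at B3LYP-D3(BJ)/def2-SVP, in electronic energy, moves the barrier, counted from the reactant at its lowest located minimum, by 0.2 kcal/mol, which counts as about the same.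

It remains to say where the step leads, to the diene and sulfur dioxide. The step has a reaction energy of -5.2 kcal/mol in electronic energy between the minima at the two ends of the path at B3LYP-D3(BJ)/def2-SVP in the gas phase. The step also has a reaction energy of 10.1 kcal/mol in electronic energy between the minima at the two ends of the path at ωB97M-V/def2-TZVP//B3LYP-D3(BJ)/def2-SVP in the gas phase.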